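Groups on the reacting atoms first, from `COc1cc(OC)cc(C(=O)N(C[CH:5]=[CH2:2])c2c(Cl)ccc(NC(=O)c3ccc(S(C)(=O)=O)cc3Cl)[c:7]2)c1>>COc1cc(OC)cc(C(=O)N2C[CH:5][CH2:2][c:7]3c(NC(=O)c4ccc(S(C)(=O)=O)cc4Cl)ccc(Cl)c32)c1`. C7 is a ring carbon with the unpaired electron. Its two neighbours in the ring are the carbon that carries the tertiary amide nitrogen and the carbon that carries the NH of the second amide. That tertiary nitrogen also bears the allyl group, whose double bond joins C5 to the terminal methylene carbon C2. In the product, C5 carries the unpaired electron.

In kind, the step is a six-membered ring closure by an aryl radical onto an allyl group.

C2-C7 forms, and C2-C5 falls to a single bond. The forecaster reasoned that an aryl radical is very reactive because the unpaired electron sits in an in-plane orbital with strong s character. It expected a small intrinsic barrier, since the new sigma bond should be much stronger than the pi bond lost. The tether would have to reach around to the far end of the alkene, and that should add to the barrier. The forecaster concluded that the transition state should be early, so the forming C2-C7 bond should stay long.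

The reactant has C2-C5 at 1.32 Å at the reactant end of the path. The saddle point shows C2-C7 at 2.37 Å in the transition state, next to C2-C5 at 1.35 Å at the transition state. The product has C2-C7 measuring 1.52 Å at the product end and C2-C5 at 1.49 Å at the path's product end. On the new bond, the blind guess of 2.32 Å for C2-C7 at the transition state was 0.05 Å too short.

Now the energy of the step. Gas-phase electronic energy is meant, measured from the minimum on the reactant side. Both energies and geometries rest on OrbMol v2 (a neural network potential). The climb comes out as a barrier of 4.0 kcal/mol. The blind forecast of 7.0 kcal/mol for the barrier came out 3.0 kcal/mol too high. For the step as a whole there is a -37.9 kcal/mol reaction energy from the first minimum to the last. The path began from a single starting conformer. The potential was fitted to ωB97M-V with def2-TZVPD.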